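Which groups sit on the reacting atoms? The reaction as drawn for the methyl member is `C[C:2]([CH:4]=[CH2:7])=[CH2:6].Fc1cc(F)cc(C[CH:9]=[O:1])c1>>C[C:2]1=[CH:4][CH2:7][C@@H:9](Cc2cc(F)cc(F)c2)[O:1][CH2:6]1`. Here the diene `[CH2:7]=[CH:4][C:2](=[CH2:6])C` meets the aldehyde `[O:1]=[CH:9]Cc1cc(F)cc(F)c1`. C6 and C7 are the two terminal carbons of the diene, and each carries two hydrogens. C2 bears the methyl group and stands directly next to C6, while C4 bears one hydrogen and stands next to C7. In the aldehyde, O1 is the carbonyl oxygen and C9 the carbonyl carbon. C9 carries one hydrogen and a methylene group, and that methylene leads to a phenyl ring with two fluorines.

Which bonds change? Two bonds form in every member. C7-C9 forms between the diene end beside C4 and the carbonyl carbon, and C6-O1 forms between the diene end beside C2 and the carbonyl oxygen. In the drawn product C9-O1 drops to a single bond, C7-C4 drops to a single bond, C2-C6 drops to a single bond, and C4-C2 rises to a double bond. At the transition state the reacting atoms form a ring of six atoms. The product `C[C:2]1=[CH:4][CH2:7][C@@H:9](Cc2cc(F)cc(F)c2)[O:1][CH2:6]1` has a six-membered ring made of O1, C6, C2, C4, C7 and C9. The group on C2 stays where it was and ends up on one carbon of the new double bond.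

What differs from member to member? The group on C2, and nothing else. The aldehyde is the same throughout. The bromo member starts from `[CH2:7]=[CH:4][C:2](=[CH2:6])Br`, the formyl member from `[CH2:7]=[CH:4][C:2](=[CH2:6])C=O` and the trifluoromethyl member from `[CH2:7]=[CH:4][C:2](=[CH2:6])C(F)(F)F`. In each of them the varied group is bonded to C2 itself, and C2 is bonded to both C6 and C4. C4 stands between C2 and C7. The varied group therefore sits on an inner carbon of the diene, right beside the end that meets O1.

How do the four groups sort as drawn? The methyl, formyl and trifluoromethyl groups are attached to C2 through carbon, and the bromo group through bromine. Of the three carbon groups, the formyl group alone carries a double bond of its own, a carbon-oxygen double bond whose carbon is joined directly to C2. That extends the run of alternating double and single bonds of the diene. The methyl group and the trifluoromethyl group have single bonds alone, and they differ in carrying hydrogens or fluorines on the attached carbon.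

What would the structures lead one to expect for the barriers? The forecaster reasoned that the diene would be the electron-rich partner and the carbonyl group the electron-poor one. It reasoned that the barrier should depend on how the group on C2 shifts the electron richness of the diene. The forecaster thought that the methyl group would act as a plain donor and give the lowest barrier. The forecaster reasoned that the bromo group would withdraw inductively and give back lone-pair density, a near-neutral balance that should put it just above methyl. The forecaster argued that the formyl group would lower the occupied orbital of the diene but could recover part of that loss by accepting density from the oxygen lone pairs. The forecaster judged that the trifluoromethyl group would withdraw with no compensating interaction, and that it would have the highest barrier with formyl just below it.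

How high are the barriers? Unless something else is named, barriers are counted from the separated molecules and given in electronic energy, in the gas phase, at ωB97M-V/def2-TZVP//B3LYP-D3(BJ)/def2-SVP. The blind forecast that the barriers would rise in the order the methyl member, the bromo member, the formyl member and the trifluoromethyl member does not hold: in rising order of the barrier in electronic energy above the separated molecules at ωB97M-V/def2-TZVP//B3LYP-D3(BJ)/def2-SVP in the gas phase: the formyl member, 18.6 kcal/mol; the trifluoromethyl member, 21.2 kcal/mol; the methyl member, 24.0 kcal/mol, and the bromo member, 24.1 kcal/mol, about the same. In the calculation the four members span a range of 5.5 kcal/mol between the lowest and the highest value of the barrier in electronic energy above the separated molecules at ωB97M-V/def2-TZVP//B3LYP-D3(BJ)/def2-SVP in the gas phase in the series. A second set of computed energies spans a range of 5.2 kcal/mol between the lowest and the highest value of the barrier in electronic energy above the separated molecules at B3LYP-D3(BJ)/def2-SVP in the gas phase in the series.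

Does the reaction energy go along with the barrier in this series? In rising order of the reaction energy in electronic energy between the separate, relaxed molecules of the two sides at ωB97M-V/def2-TZVP//B3LYP-D3(BJ)/def2-SVP in the gas phase: the formyl member, -33.0 kcal/mol; the bromo member, -30.4 kcal/mol, and the trifluoromethyl member, -30.1 kcal/mol, and the methyl member, -29.9 kcal/mol, about the same.

How far have the two new bonds come at the transition state? By bond order is meant the Wiberg bond order in the IAO basis, by charge the IAO charge, at B3LYP-D3(BJ)/def2-SVP. The transition state is central in all four members. C7-C9 stands at 48% of its change in bond order at the transition state of the methyl member, and C6-O1 stands at 34% of its change in bond order. With a bromine on C2, C7-C9 stands at 46% of its change in bond order at the transition state of the bromo member, and C6-O1 stands at 36% of its change in bond order. The formyl group on C2 gives a pair of its own: C7-C9 stands at 45% of its change in bond order at the transition state of the formyl member, and C6-O1 stands at 40% of its change in bond order. The trifluoromethyl group on C2 gives the remaining pair: C7-C9 stands at 45% of its change in bond order at the transition state of the trifluoromethyl member, and C6-O1 stands at 41% of its change in bond order.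

What of the distance between C6 and O1 in these structures? In rising order of the length of C6-O1 at the transition state: the trifluoromethyl member, 1.96 Å, and the formyl member, 1.98 Å, about the same; the bromo member, 2.03 Å; the methyl member, 2.08 Å.

Does this distance go along with the barrier in these four members?

Among the four members, in every pair that differs in both, the lower barrier in electronic energy above the separated molecules at ωB97M-V/def2-TZVP//B3LYP-D3(BJ)/def2-SVP in the gas phase goes with the shorter C6-O1 distance at the transition state; in one further pair the barrier differs though that distance does not.

The charges come next, at the two atoms of that same contact. The calculation places C6 with a charge of -0.14 e at the transition state of the methyl member and C6 with a charge of -0.13 e at the transition state of the bromo member. Beside them stand C6 with a charge of -0.11 e at the transition state of the formyl member and C6 with a charge of -0.12 e at the transition state of the trifluoromethyl member. The oxygen partner shows O1 with a charge of -0.46 e at the transition state of the methyl member and O1 with a charge of -0.44 e at the transition state of the bromo member. The remaining pair is O1 with a charge of -0.44 e at the transition state of the formyl member and O1 with a charge of -0.43 e at the transition state of the trifluoromethyl member.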